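`c1ccc([N-:6][N+:7]#[CH:4])cc1.C[C:1]#[C:8]c1ccco1>>C[c:1]1[n:6](-c2ccccc2)[n:7][cH:4][c:8]1-c1ccco1`

`Cl[C:4]#[N+:7][N-:6]c1ccccc1.C[C:1]#[C:8]c1ccco1>>C[c:1]1[n:6](-c2ccccc2)[n:7][c:4](Cl)[c:8]1-c1ccco1`

The two reactions drawn here belong to one class: read from left to right, each is a 1,3-dipolar cycloaddition of a nitrile imine to an alkyne.

In the hydrogen member and the chloro member alike, the alkyne is the same molecule: a carbon-carbon triple bond, C8-C1, with a methyl group on C1 and a furan ring on C8, attached through the ring carbon next to the furan oxygen. The nitrile imine also has the same frame in both: a chain of three atoms, C4, N7 and N6, in which C4-N7 is drawn as a triple bond, N7 carries a formal positive charge, N6 carries a formal negative charge, and a phenyl group sits on N6. Two bonds form in each reaction, C4-C8 and N6-C1, and each joins one end of the chain to one end of the alkyne. Neither reaction separates two bonded atoms: C4-N7 and C8-C1, triple bonds in the reactants, remain as bonds of the new ring. That ring has five atoms, running N6, N7, C4, C8, C1. The one group that is changed stands on C4: a hydrogen atom in the hydrogen member, a chlorine atom in the chloro member. C4 is itself a reacting atom, the carbon that gains the new bond C4-C8. Each product is a pyrazole in which the phenyl, methyl and furan groups keep their atoms, N7 carries no substituent, and C4 keeps the hydrogen or the chlorine of its member.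

The numbers compared are electronic energies in the gas phase; a gap is called only where it is larger than 1.0 kcal/mol; the energies at both levels rest on the geometries optimised at B3LYP-D3(BJ)/def2-SVP; the zero of both barriers is the separated molecules. At B3LYP-D3(BJ)/def2-SVP the calculation gives 4.5 kcal/mol for the hydrogen member and 2.1 kcal/mol for the chloro member: the two lie 2.4 kcal/mol apart, and the chloro member has the lower barrier. The hydrogen member's barrier stands at 8.0 kcal/mol and the chloro member's at 5.8 kcal/mol at ωB97M-V/def2-TZVP; the gap is 2.2 kcal/mol, and the lower barrier is the chloro member's. The barriers move by +3.5 kcal/mol for the hydrogen member and by +3.7 kcal/mol for the chloro member between B3LYP-D3(BJ)/def2-SVP and ωB97M-V/def2-TZVP; taken as the chloro member's barrier less the hydrogen member's, the gap is -2.4 kcal/mol at B3LYP-D3(BJ)/def2-SVP and -2.2 kcal/mol at ωB97M-V/def2-TZVP, a move of 0.2 kcal/mol. Over 35 counted pairs, made of 56 reactions of this class, the median size of a barrier's move is 3.5 kcal/mol, that of a gap's move 0.3 kcal/mol; 0.9 kcal/mol or less is the move of eight gaps in ten; where the gap is called at B3LYP-D3(BJ)/def2-SVP, in 20 pairs, the order holds at ωB97M-V/def2-TZVP in 17, turns in none and is too close to call in 3; this pair is one of those counted. If a further pair of this class is in question, the gap at B3LYP-D3(BJ)/def2-SVP carries over to ωB97M-V/def2-TZVP as it is, within 0.9 kcal/mol in eight cases of ten; the barriers themselves move at least twice as far: 3.5 kcal/mol in the median against 0.3 kcal/mol; none of these numbers says how accurate either level is. This pair's own move of the gap, 0.2 kcal/mol, lies within the 0.9 kcal/mol that covers eight cases of ten; the order of the two holds, with the chloro member the lower at B3LYP-D3(BJ)/def2-SVP as at ωB97M-V/def2-TZVP.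

How often such an estimate holds was counted on some computed cases of the class; for further cases it may hold less often.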